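The problem as set: the ether `CCCOCC` gives up a hydrogen molecule from the two carbons next to its oxygen, `CC[CH2:5]O[CH2:1]C>>CC[CH:5]=[O+][CH-:1]C.[H][H]`. How high is the barrier, and what is the reaction energy? The data set of Grambow, Pattanaik and Green gives the saddle point and the energies at ωB97X-D3/def2-TZVP: electronic energies with zero-point energy in the gas phase, each side as the set optimised it, the molecules of a side together as one complex. Ours, at B3LYP-D3(BJ)/def2-SVP on the set's geometries, are the bond orders (Wiberg, IAO basis), the IAO charges and any energy named at that level. The set checked that the motion of the imaginary mode fits the bonds that change, and it reports no path followed down from the saddle point.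

Begin with the drawn structures. C1 and C5 are the two carbons bonded to the ether oxygen; C1 carries a methyl group and C5 an ethyl group. C1-H1 breaks, C5-H5 breaks, and H5-H1 forms. The reacting atoms C1, the oxygen, C5, H5 and H1 make a ring of five atoms at the transition state. On the product side, `C[CH-:1][O+]=[CH:5]CC` is drawn with a positive formal charge on oxygen and a negative one on C1, and it sits beside `[H][H]`.

What would one expect from this alone? The forecaster reasoned that two strong bonds from carbon to hydrogen are given up and that only the bond between the hydrogens and a weak delocalised pi system come back. It reasoned that the product side should therefore lie very high, and it expected an electronically unfavourable loss of hydrogen to put a further barrier on top. The forecaster thought that the alkyl groups and the oxygen lone pair would help without changing this. With so costly a step, the forecaster expected a late transition state with the hydrogen molecule largely made. C5-H5 should then be stretched well beyond a normal bond, and H5-H1 should be short but somewhat longer than in hydrogen itself.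

Now the height of the step. The calculation finds an 82.3 kcal/mol barrier above the reactant. The blind forecast of 105.0 kcal/mol for the barrier came out 22.7 kcal/mol too high. The energy balance of the reaction is a reaction energy that comes to 78.1 kcal/mol. For the way back there is a reverse barrier above the products' complex that comes to 4.2 kcal/mol.

Next, the shape of the saddle point. Its optimised structure has lengths of 0.82 Å for H5-H1 and 1.82 Å for C1-H1 and 1.94 Å for C5-H5 at the transition state. For the new bond between the hydrogens, the forecast of 0.90 Å for H5-H1 came out 0.08 Å too long, which counts as a hit. As to the bond that C5 gives up: the forecast of 1.65 Å for C5-H5 came out 0.29 Å too short. On how far the bonds have changed, the three forming and breaking bonds have made 79% of their change in bond order on average, and the transition state is late.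

Answer: a barrier of 82.3 kcal/mol above the reactant at ωB97X-D3/def2-TZVP; a reaction energy of 78.1 kcal/mol at ωB97X-D3/def2-TZVP.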